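`COC(C[C:8](C)([CH3:9])[N+:6](=[O:3])[O-:1])OC`

All right, let us stand at the board and look at the left-hand structure. C8 holds no hydrogen: it carries the nitro group through N6, two methyl groups, one of which is C9, and a methylene link that runs on to a carbon bearing two methoxy groups. In the nitro group, N6 has the formal positive charge and O1 the formal negative charge. H9 is one of the three hydrogens on C9, so the oxygen and the hydrogen we care about sit on neighbouring carbons' substituents.

Here is the step as drawn: `COC(C[C:8](C)([CH3:9])[N+:6](=[O:3])[O-:1])OC>>COC(C[C:8](C)=[CH2:9])OC.[N:6](=[O:3])[OH:1]`. The step drawn here, read from left to right, is a five-centre loss of nitrous acid from a nitroalkane.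

We read the changes off the two sides. H9-O1 forms, H9-C9 breaks and C8-N6 breaks. C9-C8 rises to a double bond. The carbon with the two methoxy groups stays as it was.

Now for our real topic: when we say "the barrier" of this step, which number do we mean? How high is the saddle point? Does that height move when we keep the structures and change the method? Does it move when we surround the molecule with a continuum solvent? And where does the step end?

We settle one convention before any number goes on the board. Unless the sentence names something else, read every energy as electronic energy at ωB97M-V/def2-TZVP on geometries from B3LYP-D3(BJ)/def2-SVP in the gas phase and every barrier as measured from the reactant at its lowest located minimum.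

The calculation gives this step a barrier of 45.8 kcal/mol in electronic energy above the reactant at its lowest located minimum at ωB97M-V/def2-TZVP//B3LYP-D3(BJ)/def2-SVP in the gas phase.

Next we turn to the level of theory. Keeping the structures of the saddle point and of the minima on both sides as B3LYP-D3(BJ)/def2-SVP gave them, the barrier in electronic energy above the reactant at its lowest located minimum in the gas phase is 44.1 kcal/mol at B3LYP-D3(BJ)/def2-SVP, 47.8 kcal/mol at M06-2X/6-311+G(d,p), 52.3 kcal/mol at M06-2X/6-31G(d), 43.3 kcal/mol at PBE0-D3(BJ)/def2-TZVP and 45.8 kcal/mol at ωB97M-V/def2-TZVP.

We now take each level in turn against the one that made the geometries. From B3LYP-D3(BJ)/def2-SVP to M06-2X/6-311+G(d,p)//B3LYP-D3(BJ)/def2-SVP the barrier, counted from the reactant at its lowest located minimum, rises by 3.7 kcal/mol; both barriers are in electronic energy in the gas phase. The second pairing uses a different basis set: from B3LYP-D3(BJ)/def2-SVP to M06-2X/6-31G(d)//B3LYP-D3(BJ)/def2-SVP the barrier, counted from the reactant at its lowest located minimum, rises by 8.2 kcal/mol; both barriers are in electronic energy in the gas phase. The third pairing brings in another functional: from B3LYP-D3(BJ)/def2-SVP to PBE0-D3(BJ)/def2-TZVP//B3LYP-D3(BJ)/def2-SVP the barrier, counted from the reactant at its lowest located minimum, moves by 0.8 kcal/mol: the two values count as about the same; both barriers are in electronic energy in the gas phase.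

Last comes the surrounding medium, with two continuum models for each of two solvents. At B3LYP-D3(BJ)/def2-SVP, in electronic energy, a conductor-like polarizable continuum model of acetonitrile in place of the gas phase moves the barrier, counted from the reactant at its lowest located minimum, by 1.0 kcal/mol: the two values count as about the same. The second model of that solvent comes next: at B3LYP-D3(BJ)/def2-SVP, in electronic energy, the SMD (solvation model based on density) continuum model of acetonitrile in place of the gas phase moves the barrier, counted from the reactant at its lowest located minimum, by 0.8 kcal/mol: the two values count as about the same. We change the solvent now: at B3LYP-D3(BJ)/def2-SVP, in electronic energy, a conductor-like polarizable continuum model of toluene in place of the gas phase moves the barrier, counted from the reactant at its lowest located minimum, by 0.6 kcal/mol: the two values count as about the same. Its second model remains: at B3LYP-D3(BJ)/def2-SVP, in electronic energy, the SMD (solvation model based on density) continuum model of toluene in place of the gas phase moves the barrier, counted from the reactant at its lowest located minimum, by 0.6 kcal/mol: the two values count as about the same.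

That leaves the far end of the path, with the two products on the right of the board. The path carries a 20.3 kcal/mol reaction energy in electronic energy between the minima at the two ends of the path at B3LYP-D3(BJ)/def2-SVP in the gas phase. It also carries a 16.3 kcal/mol reaction energy in electronic energy between the minima at the two ends of the path at ωB97M-V/def2-TZVP//B3LYP-D3(BJ)/def2-SVP in the gas phase.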